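`COC(=O)C[C:2]#[N+:4][S-:7].c1cc([C:8]#[CH:5])co1>>COC(=O)C[c:2]1[n:4][s:7][cH:5][c:8]1-c1ccoc1`

`CCC[C:2]#[N+:4][S-:7].c1cc([C:8]#[CH:5])co1>>CCC[c:2]1[n:4][s:7][cH:5][c:8]1-c1ccoc1`

Read from left to right, both reactions drawn here are of one class: each is a 1,3-dipolar cycloaddition of a nitrile sulfide to an alkyne.

The alkyne partner and the three-atom chain of the dipole stay the same in the (methoxycarbonyl)methyl member and the propyl member. The alkyne, `[CH:5]#[C:8]c1ccoc1`, is an ethynylfuran: C8 is bonded to a furan ring carbon that is not adjacent to the ring oxygen, and C5 is the terminal carbon, bearing a hydrogen. In each nitrile sulfide, C2 is triply bonded to N4, and N4, with a formal positive charge, is bonded to S7, with a formal negative charge. In both reactions C2-C8 forms and S7-C5 forms, and no bond breaks. C2-N4 and C8-C5 are triple bonds in the reactants and ring bonds in the products. The nitrogen-sulfur bond of the dipole remains in place. Around the new ring the atoms run C2, N4, S7, C5, C8, and the furan stays on C8. Each product is an isothiazole, a five-membered ring of three carbons, one nitrogen and one sulfur. One group differs between the two reactions: the substituent on C2, an atom of the new bond C2-C8. In the (methoxycarbonyl)methyl member, `COC(=O)CC#[N+][S-]`, that group is a methylene carrying a methyl ester; in the propyl member, `CCCC#[N+][S-]`, it is an unbranched three-carbon chain. The products are `COC(=O)Cc1nscc1-c1ccoc1` and `CCCc1nscc1-c1ccoc1` respectively.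

The two barriers have the same kind of zero: the separated molecules; every barrier below is an electronic energy in the gas phase; both levels use one set of geometries, optimised at B3LYP-D3(BJ)/def2-SVP; at 1.0 kcal/mol or less a gap counts as too close to call.

At M06-2X/def2-TZVP one finds a barrier of 10.8 kcal/mol for the (methoxycarbonyl)methyl member and of 13.0 kcal/mol for the propyl member; the gap is 2.2 kcal/mol, and the lower barrier is the (methoxycarbonyl)methyl member's.

The (methoxycarbonyl)methyl member comes to a barrier of 9.0 kcal/mol at ωB97M-V/def2-TZVP, the propyl member to one of 11.0 kcal/mol; between the two lies a gap of 2.0 kcal/mol, the (methoxycarbonyl)methyl member being the lower.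

Set against M06-2X/def2-TZVP, ωB97M-V/def2-TZVP moves the (methoxycarbonyl)methyl member's barrier by -1.8 kcal/mol and the propyl member's by -2.0 kcal/mol; taken as the propyl member's barrier less the (methoxycarbonyl)methyl member's, the gap is +2.2 kcal/mol at M06-2X/def2-TZVP and +2.0 kcal/mol at ωB97M-V/def2-TZVP, a move of 0.2 kcal/mol.

Across 363 counted pairs of 281 reactions in this class, by size, the median move is 1.9 kcal/mol for a barrier and 0.1 kcal/mol for a gap, and eight gaps of ten move by 0.4 kcal/mol or less; the order that is called at M06-2X/def2-TZVP, in 131 pairs, stands at ωB97M-V/def2-TZVP in 108, is turned round in none and is too close to call in 23; this pair is among those counted.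

Turning to a further pair of the class, the gap at M06-2X/def2-TZVP stands for the gap at ωB97M-V/def2-TZVP, give or take 0.4 kcal/mol in eight cases of ten; a single barrier is another matter: its median move, 1.9 kcal/mol, is at least twice the gap's, 0.1 kcal/mol; none of these numbers says how accurate either level is.

The gap of this pair moves by 0.2 kcal/mol, which lies within the 0.4 kcal/mol that covers eight cases of ten; the order of the two holds, with the (methoxycarbonyl)methyl member the lower at M06-2X/def2-TZVP as at ωB97M-V/def2-TZVP.

How often such an estimate holds was counted on some computed cases of the class; for further cases it may hold less often.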